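In `C[C:4](C)=[C:1]=O.C1[CH:2]=[CH:5]1>>C[C:4]1(C)[C:1](=O)[C@@H:2]2C[C@H:5]12`, two methyl groups sit on C4 of dimethylketene, next to C1, which carries the oxygen, while C2 and C5 of cyclopropene each bear one hydrogen and are both joined to the ring methylene carbon. The step drawn here, read from left to right, is a [2+2] cycloaddition of a ketene with an alkene to a cyclobutanone. Two bonds form, C4-C5 and C1-C2, and each joins a ketene carbon to a cyclopropene carbon. C4-C1, drawn double in the ketene, drops to a single bond; C2-C5, the double bond of cyclopropene, drops to a single bond. The product is a cyclobutanone whose ring runs C4, C1, C2, C5, with C1 as its carbonyl carbon. C2-C5 is the edge that this four-membered ring shares with a three-membered ring, whose third atom is the methylene carbon. Nothing was optimised in a solvent model: the gas-phase geometries are kept, and the energy in such a model is computed on them as they are; the barriers told here are electronic energies, all at B3LYP-D3(BJ)/def2-SVP; a barrier is counted from the separated molecules. In the gas phase this step's barrier is 14.0 kcal/mol; in a conductor-like polarizable continuum model of toluene it is 12.8 kcal/mol: a change of -1.2 kcal/mol. Looking at all 79 counted steps of this class, the same change of medium shifts the barrier by -1.7 kcal/mol in the median, and by -3.1 kcal/mol to -0.9 kcal/mol in eight of ten; this step is one of the counted; it lies within that span. If a further step of this class is in question, take 1.7 kcal/mol off its barrier in the gas phase to estimate the one in the conductor-like model of toluene, in most cases within 1.4 kcal/mol, the span's greatest distance from the median; what the margin covers is the shift's spread among the counted steps, not a model's error; with 1.4 kcal/mol of margin on 1.7 kcal/mol, eight cases of ten share the sign of the shift, while its size runs from -3.1 kcal/mol to -0.9 kcal/mol. On the present step 14.0 kcal/mol less 1.7 kcal/mol comes out at 12.3 kcal/mol; computed in the conductor-like model of toluene, the barrier is 12.8 kcal/mol, so that 0.5 kcal/mol lies between the two, inside the margin; had nothing been taken off, 1.2 kcal/mol would lie between the two.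

How often such an estimate holds was counted on some computed cases of the class; for further cases it may hold less often.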